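`C[CH:7]=[CH2:4].[N-:5]=[N+:3]=[O:8]`

Two new bonds have to be made here: C7-N5 forms and C4-O8 forms. Nothing is broken outright as drawn. The partners are propene, `C[CH:7]=[CH2:4]`, and the three-atom chain `[N-:5]=[N+:3]=[O:8]`. C7 carries the methyl group and C4 is the methylene end of the alkene. N5 is the terminal nitrogen of the chain, O8 sits at the opposite end, and N3 lies between them. As the two ends of the chain attach to the two alkene carbons, C7-C4 drops to a single bond and O8-N3 drops to a single bond. The product is `C[CH:7]1[N:5]=[N:3][O:8][CH2:4]1`, a ring in which the methyl-bearing carbon is bonded to nitrogen and the methylene carbon to oxygen. At the saddle point the reacting atoms form a ring of five atoms. The saddle point and the minima on both sides of it were optimised at B3LYP-D3(BJ)/def2-SVP in the gas phase; the other levels are single points on those geometries.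

What a chemist planning this addition asks is plain. How high is the barrier? And how far does the answer depend on the level named beside it?

A word on conventions comes before any number: energies are given in electronic energy at B3LYP-D3(BJ)/def2-SVP in the gas phase, unless something else is named, and a barrier is counted from the separated molecules.

The shifts are told ahead of the barriers. With the same basis set, going from B3LYP-D3(BJ)/def2-SVP to B3LYP/def2-SVP//B3LYP-D3(BJ)/def2-SVP, in electronic energy in the gas phase, raises the barrier, counted from the separated molecules, by 4.2 kcal/mol. For the remaining level, going from B3LYP-D3(BJ)/def2-SVP to ωB97M-V/def2-TZVP//B3LYP-D3(BJ)/def2-SVP, in electronic energy in the gas phase, raises the barrier, counted from the separated molecules, by 5.2 kcal/mol.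

Now the barriers themselves, in the same order of levels. For this one saddle point, on the geometries optimised at B3LYP-D3(BJ)/def2-SVP, the saddle point's and those of the minima on both sides, the barrier in electronic energy above the separated molecules in the gas phase comes to 23.9 kcal/mol at B3LYP-D3(BJ)/def2-SVP, 28.1 kcal/mol at B3LYP/def2-SVP and 29.0 kcal/mol at ωB97M-V/def2-TZVP.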